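On the board we have a conjugated dienal: a terminal methylene carbon, a formyl group on the next carbon, and beyond it an enamine carbon whose neighbour carries a methyl group.

`C=[C:3]([CH:8]=O)/[C:2](N)=[CH:7]\C>>C=[C:3]=[C:2](N)[CH:7](C)[CH:8]=O`

As drawn, the formyl group leaves one carbon and lands two atoms along the chain, which leaves an amino allene. C8-C7 forms, C3-C8 breaks.

In e, and in the order reactant end of the path, transition state, product end, the labelled atoms bear these IAO charges, at B3LYP-D3(BJ)/def2-SVP: C8 0.25, 0.20, 0.27; C3 -0.06, -0.10, -0.08; C2 0.09, 0.21, 0.08; C7 -0.21, -0.19, -0.14.

C2 is the carbon that holds the amino group, and it lies between the two carbons that exchange the formyl group. In the calculation, of the three places it is at the transition state that C2 is most positive: by 0.12 e against the reactant end of the path, by 0.13 e against the product end.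

Again reactant end, transition state, product end of the path: the Wiberg orders (IAO basis, at B3LYP-D3(BJ)/def2-SVP) of the bonds that change: C8-C7 0.01, 0.69, 0.97; C3-C8 1.02, 0.67, 0.01; C2-C3 1.03, 1.18, 1.78; C2-C7 1.73, 1.08, 0.97.

C8 is the formyl carbon, bonded to C3 on the left of the arrow and to the methyl-bearing C7 on the right. With C2 these atoms close the ring of four atoms at the transition state. For the two bonds at C8, at the transition state C8-C7, which forms, has gone through 71% of its change in bond order, the most among the bonds that form or break, and C3-C8, which breaks, through 35%, the least.

C3-C8 and C8-C7 make up 52% and 48% of the stretching of the two forming and breaking bonds in the transition state's imaginary mode (637i cm-1): about even shares.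

We go back to C2, where the drawn double bond changes sides, from the methyl-bearing carbon to the allene carbon.

The Wiberg orders of an atom's own changing bonds, summed at the reactant end of the path, then at the transition state, then at the product end: C2 (C2-C3 and C2-C7): 2.76, 2.26, 2.75, with its lowest value at the transition state.

Where a labelled carbon or hydrogen atom with two or more changing bonds is more positive at the transition state than at either end of the path, the sum of these bonds' orders is lowest at the transition state, by 0.10 or more against both ends, in 84 of every 100 such atoms in the steps computed for this set as this one was, neither lowest nor highest by that much in 15, and highest in 1; C2 belongs to the 84 with the lowest sum at the transition state.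

For the walk of the formyl group across the amino carbon the computation gives a barrier of 56.9 kcal/mol in electronic energy above the minimum at the reactant end of the path at ωB97M-V/def2-TZVP//B3LYP-D3(BJ)/def2-SVP in the gas phase.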